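What happens to the bonds in `C[SiH:3](C)[CH2:8]/[CH:7]=[CH:5]/c1ccc(C#N)cc1>>C[SiH:3](C)[C@H:5](c1ccc(C#N)cc1)[CH:7]=[CH2:8]`, and how much does it cost?

Let us start with the drawing. Si3 carries two methyl groups and a hydrogen, and on the left it is bonded to C8, a methylene end. C8 is joined to C7, C7 is double-bonded to C5, and C5 bears a benzene ring with a cyano group at the para position. On the right, Si3 sits on C5, which now holds that ring and a hydrogen.

The step drawn here, read from left to right, is a 1,3-silyl shift of an allylsilane.

So Si3-C5 forms and Si3-C8 breaks. C7-C5 drops to a single bond, and C8-C7 rises to a double bond.

That raises some questions. When silicon is on its way between the two carbons, how far is it from each? The optimised saddle point has Si3-C5 at 2.40 Å and Si3-C8 at 2.51 Å at the transition state. For comparison, the ends of the path have Si3-C8 at 1.91 Å at the reactant end of the path and Si3-C5 at 1.94 Å at the product end of the path.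

How far has each bond come? For this, the charges are IAO charges and the bond orders are of Wiberg's kind, in the IAO basis, at B3LYP-D3(BJ)/def2-SVP. Si3-C5 stands at 24% of its change in bond order at the transition state, while Si3-C8 stands at 83% of its change in bond order. As for the sequence, along the path Si3-C5 lags behind Si3-C8. The transition state is central, and the path has a single stage.

Which atoms change their charge as silicon crosses? Compare Si3 with a charge of 0.96 e at the reactant end of the path and Si3 with a charge of 1.05 e at the transition state. The carbon it is leaving shows C8 with a charge of -0.51 e at the reactant end of the path and C8 with a charge of -0.40 e at the transition state. The carbon it is reaching shows C5 with a charge of -0.17 e at the reactant end of the path and C5 with a charge of -0.27 e at the transition state.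

Now the energy. In what follows, barriers are counted from the reactant at its lowest located minimum; unless something else is named they are given in electronic energy, in the gas phase, at ωB97M-V/def2-TZVP//B3LYP-D3(BJ)/def2-SVP. How high is the climb? The calculation gives a barrier of 46.5 kcal/mol in electronic energy above the reactant at its lowest located minimum at ωB97M-V/def2-TZVP//B3LYP-D3(BJ)/def2-SVP in the gas phase. And where does the step end? It ends with a reaction energy in electronic energy between the separate, relaxed molecules of the two sides at ωB97M-V/def2-TZVP//B3LYP-D3(BJ)/def2-SVP in the gas phase that comes to 3.6 kcal/mol.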